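The reactant `C[Si](C)(C)[C:9]1=[CH:5][CH2:4][C:3]1=O` is a four-membered ring with one silyl substituent and one carbonyl group. In the labelled drawing, C9 carries the trimethylsilyl group and is joined by a double bond to C5, which bears one hydrogen. C5 is bonded to C4, a methylene carbon, and C4 is bonded to the carbonyl carbon C3, which closes back onto C9. The carbon that bears silicon is thus bonded directly to the carbonyl carbon, while C4 carries only hydrogens beyond its two ring bonds. The whole change, with the reacting atoms labelled, is `C[Si](C)(C)[C:9]1=[CH:5][CH2:4][C:3]1=O>>C[Si](C)(C)[C:9]([CH:5]=[CH2:4])=[C:3]=O`. The step drawn here, read from left to right, is an electrocyclic ring opening of a cyclobutenone to a vinylketene.

The two drawings fix what has to happen. C3-C4 breaks, and the ring is gone. C3-C9 rises to a double bond, so C3 carries two double bonds in the drawn product, one to oxygen and one to C9. C5-C4 rises to a double bond as well, which makes C4 a methylene end. C9-C5 drops to a single bond. The drawn product is an open chain of four carbons, C4, C5, C9 and C3, with the oxygen at the C3 end and the silyl group still on C9. Nothing on the silicon or its three methyl groups changes in the drawing.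

The forecaster reasoned that silicon would take no direct part in the breaking bond. It expected the silyl group to tolerate the change of hybridization at C9 and to donate weakly into the developing cumulene. That group should ease the opening relative to a bare parent ring, and no strong donor at C4 would speed it further. The forecaster argued that the barrier should lie in the range typical of substituted rings of this kind. The forecaster concluded that the transition state should be central because the electronic reorganization would already have come a good way at the saddle. The forecaster pictured the break of C3-C4, the double-bond shift and the ketene formation as one continuous motion with a single transition state and no intermediate.

The path itself comes next. Barriers are counted from the minimum at the reactant end of the path; unless something else is named they are given in electronic energy, in the gas phase, at B3LYP-D3(BJ)/def2-SVP. Bond orders are Wiberg bond orders in the IAO basis. Near the start of the stretch, the pair of atoms to watch is C3 and C4, the two that must separate. At 5% of the stretch of the path in which the bonds change the electronic energy at B3LYP-D3(BJ)/def2-SVP in the gas phase is 7.3 kcal/mol above the minimum at the reactant end of the path, with C3-C4 at 1.69 Å (bond order 0.86).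

Where does the transition state lie? The transition state comes at 55% of the stretch of the path in which the bonds change. For the breaking bond, C3-C4 is half changed at 52% of that stretch. What do the energy and the C3-C4 distance look like at the saddle? At 55% of the stretch of the path in which the bonds change the electronic energy at B3LYP-D3(BJ)/def2-SVP in the gas phase is 24.2 kcal/mol above the minimum at the reactant end of the path, with C3-C4 at 2.07 Å (bond order 0.46). The point at 55% of that stretch is not the path's end: its energy stands 33.0 kcal/mol above the minimum at the product end of the path. The step has a reaction energy in electronic energy between the minima at the two ends of the path at B3LYP-D3(BJ)/def2-SVP in the gas phase that comes to -8.8 kcal/mol.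

How high is the step, counted from the reactant end? The climb comes out as a barrier in electronic energy above the minimum at the reactant end of the path at B3LYP-D3(BJ)/def2-SVP in the gas phase that comes to 24.2 kcal/mol. Beside it stands a barrier in electronic energy above the minimum at the reactant end of the path at ωB97M-V/def2-TZVP//B3LYP-D3(BJ)/def2-SVP in the gas phase that comes to 26.5 kcal/mol. On the height: the blind forecast of 31.0 kcal/mol for the barrier in electronic energy above the minimum at the reactant end of the path at B3LYP-D3(BJ)/def2-SVP in the gas phase lies 6.8 kcal/mol over the calculated value. As for where the saddle stands, the blind forecast that the transition state would be central holds: judged by how far the bond changes have come, the transition state is central. The forecast that the path would run in one stage holds: along the path the bonds change in one stage.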